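In `O=[C:6]=[C:5](Cl)Cl.N#CC[C:2]#[CH:3]>>N#CC[C:2]1=[CH:3][C:6](=O)[C:5]1(Cl)Cl`, C5 carries two chlorine atoms and C6 the oxygen atom of the ketene, while C2 of the alkyne carries a methylene group bearing the cyano group and C3 carries one hydrogen atom. C5-C2 and C6-C3 are the new bonds, C5-C6 drops to a single bond, and C3-C2 goes from a triple to a double bond. The product holds a four-membered ring. The step drawn here, read from left to right, is a [2+2] cycloaddition of a ketene with an alkyne to a cyclobutenone.

How high is the saddle point between these two ends, and does one structure carry one number? What happens to that number when the kind of energy, the level or the medium is changed? Energies are given in electronic energy at ωB97M-V/def2-TZVP//B3LYP-D3(BJ)/def2-SVP in the gas phase and a barrier is counted from the separated molecules, unless something else is named. On that convention the calculation gives a barrier that comes to 20.1 kcal/mol above the separated molecules, in electronic energy at ωB97M-V/def2-TZVP//B3LYP-D3(BJ)/def2-SVP in the gas phase.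

Zero-point energy is the first correction, and it brings a barrier that comes to 20.2 kcal/mol above the separated molecules, in electronic energy with zero-point energy at ωB97M-V/def2-TZVP//B3LYP-D3(BJ)/def2-SVP in the gas phase. Enthalpy is the next kind, at a barrier that comes to 19.9 kcal/mol above the separated molecules, in enthalpy at ωB97M-V/def2-TZVP//B3LYP-D3(BJ)/def2-SVP in the gas phase. The free energy of activation is the difference in Gibbs free energy between the saddle point and the separated reactants at a stated temperature and standard state. For this kind of energy the step has a barrier that comes to 31.7 kcal/mol above the separated molecules, in free energy (harmonic, 1 atm) at ωB97M-V/def2-TZVP//B3LYP-D3(BJ)/def2-SVP in the gas phase. The low modes are the next choice, and their treatment brings a barrier that comes to 32.8 kcal/mol above the separated molecules, in free energy (low modes after Grimme, 1 atm) at ωB97M-V/def2-TZVP//B3LYP-D3(BJ)/def2-SVP in the gas phase. The standard state is the last choice of this series, which leads to a barrier that comes to 29.8 kcal/mol above the separated molecules, in free energy (harmonic, 1 M) at ωB97M-V/def2-TZVP//B3LYP-D3(BJ)/def2-SVP in the gas phase.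

What do other levels make of the same structures? Keeping the structures of the saddle point and of the minima on both sides as B3LYP-D3(BJ)/def2-SVP gave them, the barrier in electronic energy above the separated molecules in the gas phase is 12.7 kcal/mol at B3LYP-D3(BJ)/def2-SVP, 11.0 kcal/mol at B3LYP-D3(BJ)/6-31G(d), 19.9 kcal/mol at M06-2X/def2-TZVP, 18.7 kcal/mol at ωB97X-D/6-311+G(d,p) and 20.1 kcal/mol at ωB97M-V/def2-TZVP. Set against the level of the geometries, from B3LYP-D3(BJ)/def2-SVP to M06-2X/def2-TZVP//B3LYP-D3(BJ)/def2-SVP the barrier, counted from the separated molecules, rises by 7.2 kcal/mol; both barriers are in electronic energy in the gas phase. Likewise, from B3LYP-D3(BJ)/def2-SVP to ωB97X-D/6-311+G(d,p)//B3LYP-D3(BJ)/def2-SVP the barrier, counted from the separated molecules, rises by 6.0 kcal/mol; both barriers are in electronic energy in the gas phase.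

How does a continuum medium move the barrier? For the two solvents in turn, going from the gas phase to the SMD (solvation model based on density) continuum model of acetonitrile at B3LYP-D3(BJ)/def2-SVP, in electronic energy, lowers the barrier, counted from the separated molecules, by 3.5 kcal/mol, and going from the gas phase to the SMD (solvation model based on density) continuum model of toluene at B3LYP-D3(BJ)/def2-SVP, in electronic energy, lowers the barrier, counted from the separated molecules, by 2.0 kcal/mol.

Where does the step lead? The path ends in the cyclobutenone `N#CCC1=CC(=O)C1(Cl)Cl`. The step has a reaction energy of -53.8 kcal/mol between the minima at the two ends of the path, in electronic energy at ωB97M-V/def2-TZVP//B3LYP-D3(BJ)/def2-SVP in the gas phase.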